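`Cl[C:5]#[N+:7][O-:3].C[N:8](C)/[CH:2]=[CH:4]/C=O`

Study notes, this step. On the dipole, C5 carries a chlorine and a triple bond to N7, and N7 carries O3. On the other partner, N8 with its two methyl groups sits on C2, and C4 holds the formyl group across the C2-C4 double bond. Drawn out: `Cl[C:5]#[N+:7][O-:3].C[N:8](C)/[CH:2]=[CH:4]/C=O>>C[N:8](C)[C@@H:2]1[C:5](Cl)=[N:7][O:3][C@H:4]1C=O`.

The step drawn here, read from left to right, is a 1,3-dipolar cycloaddition of a nitrile oxide to an alkene.

Two bonds form, C5-C2 and O3-C4, while C2-C4 drops to a single bond and C5-N7 drops to a double bond. The product holds a five-membered ring.

What would one guess from the structures alone? The forecaster reasoned that the dimethylamino group on C2 would push electron density onto C4, while the formyl group should withdraw it. The forecaster judged that the chlorine on C5 should make that carbon more electrophilic and the dipole a reactive partner. Electron flow from the alkene into the dipole should then bring the barrier well below that of an unactivated alkene. The forecaster reasoned that trading two pi bonds for two sigma bonds should run strongly downhill. It also reasoned that the lost push-pull conjugation of the alkene should temper that.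

Now for energies. Unless something else is named, an energy here is an electronic energy at ωB97M-V/def2-TZVP on geometries from B3LYP-D3(BJ)/def2-SVP in the gas phase, and a barrier is counted from the separated molecules. On that footing the calculation gives a 14.2 kcal/mol barrier in electronic energy above the separated molecules at ωB97M-V/def2-TZVP//B3LYP-D3(BJ)/def2-SVP in the gas phase. The blind forecast of 9.0 kcal/mol for the barrier in electronic energy above the separated molecules at ωB97M-V/def2-TZVP//B3LYP-D3(BJ)/def2-SVP in the gas phase came out 5.2 kcal/mol too low.

That is only one of the numbers for this saddle point, so I go through the kinds of energy in turn. Zero-point energy comes next, with a 14.9 kcal/mol barrier in electronic energy with zero-point energy above the separated molecules at ωB97M-V/def2-TZVP//B3LYP-D3(BJ)/def2-SVP in the gas phase. Enthalpy brings a 13.8 kcal/mol barrier in enthalpy above the separated molecules at ωB97M-V/def2-TZVP//B3LYP-D3(BJ)/def2-SVP in the gas phase. Harmonic free energy shows a 28.8 kcal/mol barrier in free energy (harmonic, 1 atm) above the separated molecules at ωB97M-V/def2-TZVP//B3LYP-D3(BJ)/def2-SVP in the gas phase. Treating the low modes after Grimme turns this into a 27.9 kcal/mol barrier in free energy (low modes after Grimme, 1 atm) above the separated molecules at ωB97M-V/def2-TZVP//B3LYP-D3(BJ)/def2-SVP in the gas phase.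

For a dissolved species, the standard state of a free energy is unit molar concentration, where a gas is referred to unit pressure.

The harmonic treatment at that state has a 26.9 kcal/mol barrier in free energy (harmonic, 1 M) above the separated molecules at ωB97M-V/def2-TZVP//B3LYP-D3(BJ)/def2-SVP in the gas phase. The Grimme treatment at that state has a 26.1 kcal/mol barrier in free energy (low modes after Grimme, 1 M) above the separated molecules at ωB97M-V/def2-TZVP//B3LYP-D3(BJ)/def2-SVP in the gas phase.

All of that counts from the separated molecules. The partners also form a complex at the reactant end of the path, which offers a second zero. Counting from it, I get a 21.5 kcal/mol barrier in electronic energy above the complex of the two partners at ωB97M-V/def2-TZVP//B3LYP-D3(BJ)/def2-SVP in the gas phase. Grimme's treatment from that complex stands as a 22.9 kcal/mol barrier in free energy (low modes after Grimme, 1 M) above the complex of the two partners at ωB97M-V/def2-TZVP//B3LYP-D3(BJ)/def2-SVP in the gas phase.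

Last, where the step leads. The path ends with a -38.6 kcal/mol reaction energy in electronic energy between the minima at the two ends of the path at ωB97M-V/def2-TZVP//B3LYP-D3(BJ)/def2-SVP in the gas phase. The geometry method shows a -26.4 kcal/mol reaction energy in electronic energy between the minima at the two ends of the path at B3LYP-D3(BJ)/def2-SVP in the gas phase. The separated species have a -45.9 kcal/mol reaction energy in electronic energy between the separate, relaxed molecules of the two sides at ωB97M-V/def2-TZVP//B3LYP-D3(BJ)/def2-SVP in the gas phase. The blind forecast of -38.0 kcal/mol for the reaction energy in electronic energy between the separate, relaxed molecules of the two sides at ωB97M-V/def2-TZVP//B3LYP-D3(BJ)/def2-SVP in the gas phase came out 7.9 kcal/mol too high.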